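Student: How far along its path does the saddle point of this step lie, and does that go with the other steps of its class?

Tutor: Let us begin with the bonds, as they appear in `[CH:8]#[N+:5][S-:7].C[C:4]#[C:2]C>>C[c:4]1[cH:8][n:5][s:7][c:2]1C`. C8-C4 and S7-C2 are the two that form, and none breaks outright. Two others change as well: C8-N5 and C4-C2 are each drawn as triple bonds on the left and as ring bonds on the right. As drawn, from left to right, this step is a 1,3-dipolar cycloaddition of a nitrile sulfide to an alkyne.

Now take each molecule in turn. The nitrile sulfide `[CH:8]#[N+:5][S-:7]` is a chain of three heavy atoms, C8, N5 and S7. N5 stands in the middle and carries the formal positive charge. S7 stands at one end and carries the formal negative charge, and it bears no substituent. C8, at the other end, bears one hydrogen and no other group. The two ends of this chain are therefore the atoms that take up the new bonds, and N5 gains no new partner.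

The alkyne `C[C:4]#[C:2]C` is a chain of four carbons. Its triple bond joins C4 and C2, and each of these two carbons bears one methyl group. The two ends of the alkyne are alike as drawn, so joining it to the nitrile sulfide the other way round gives the same product.

The product `Cc1cnsc1C` is a five-membered ring, with three ring atoms from the nitrile sulfide and two from the alkyne. It holds one nitrogen, one sulfur and three carbons, and two methyl groups stand on neighbouring ring carbons.

With the labels in place, `C[c:4]1[cH:8][n:5][s:7][c:2]1C` can be read atom by atom. C8 keeps its hydrogen and now lies between N5 and C4. S7 lies between N5 and C2, and N5 stays joined to both C8 and S7 and bears no group. The methyl group on C4 stands next to C8, and the methyl group on C2 stands next to S7. So every one of the four carbon and sulfur atoms that take up a new bond has its substituent, or its lack of one, in plain view.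

A bond's progress is the share made of its change in Wiberg bond order from end to end of the path; the energies, electronic, in the gas phase, at B3LYP-D3(BJ)/def2-SVP, count from the complex of the two partners. The barrier comes to 14.2 kcal/mol, the reaction energy to -75.5 kcal/mol. The saddle point has C8-C4 at 2.22 Å (bond order 0.26) and S7-C2 at 2.96 Å (bond order 0.19). The 205 steps of its class, computed alike, have a median of 18% for how far the two forming bonds have come at the saddle point, and eight of ten lie between 16% and 20%; here it is 18% on the mean: this step lies inside that span. Halved at the median of their reaction energies, -75.4 kcal/mol, these steps show a median of 17% at the saddle points of the more downhill half and of 19% in the other half: in this class the bonds have come less far at the saddle points of the more downhill steps; this step is of the more downhill half. Beside two other classes computed alike, from the most downhill on, each with its median reaction energy and the median of how far the bonds have come at its saddle points: this step's own class, 205 steps: -75.4 kcal/mol, 18%; 614 steps of the kind a hetero-Diels-Alder reaction of a diene with a heterodienophile: -15.4 kcal/mol, 43%; 34 steps of the kind a [2+2] cycloreversion of a beta-lactam to an alkene and an isocyanate: +13.8 kcal/mol, 66%.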